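The reactant `[H]/N=[CH:7]\[C:6](=C)[N:8]=[CH2:2]` carries three groups on C6: a terminal methylene group joined by a double bond, the formimidoyl carbon C7 with its own imine nitrogen and the N-H bond on it, and the nitrogen N8. N8 in turn is doubly bonded to the methylene carbon C2. In the product `[H]/N=[CH:7]\[N+:8](=[CH2:2])[C-:6]=C` the carbon C7 sits on N8. As drawn, C6-C7 breaks and C7-N8 forms, while the link between C6 and N8 stays. N8 ends with a formal positive charge and three neighbours, and C6 ends with a formal negative charge and two. The reacting atoms C6, C7 and N8 make up a ring of three atoms at the transition state.

From the structures alone, the forecaster reasoned that the product would lie high in energy. It reasoned that the lone pair left on C6 could find no group to take up its charge (mistakenly, since the product is an ylide in which the adjacent iminium group stabilises that charge), and that the migrating imino carbon should be a poor migrating group toward a cationic centre. The forecaster inferred that a step so costly at its product end should have a late transition state. The forecaster argued that the lone pair on N8 could reach for C7 while C6 still kept its grip, so that the new bond to nitrogen would run before the rupture of the bond to carbon. The forecaster pictured one continuous motion through one transition state, and it expected no hidden intermediate on the way. For the barrier the forecaster expected the energy of the charge-separated product plus a further cost for the three-centre bridge.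

Two conventions are needed to follow the path. On the first, energies are given in electronic energy at B3LYP-D3(BJ)/def2-SVP in the gas phase, unless something else is named, and a barrier is counted from the minimum at the reactant end of the path. On the second, by bond order is meant the Wiberg bond order in the IAO basis.

The place to look near the reactant end is the distance from C7 to N8 across the bond that stays: at 24% of the stretch of the path in which the bonds change the electronic energy at B3LYP-D3(BJ)/def2-SVP in the gas phase is 38.5 kcal/mol above the minimum at the reactant end of the path, with C7-N8 at 2.04 Å (bond order 0.09), C6-C7 at 1.60 Å (0.90).

What to look for next is the top of the path. The transition state lies at 64% of the stretch of the path in which the bonds change. The climb to that point is a barrier in electronic energy above the minimum at the reactant end of the path at B3LYP-D3(BJ)/def2-SVP in the gas phase that comes to 76.7 kcal/mol. On the same geometries, the second level yields a barrier in electronic energy above the minimum at the reactant end of the path at ωB97M-V/def2-TZVP//B3LYP-D3(BJ)/def2-SVP in the gas phase that comes to 82.1 kcal/mol. As to the height, the blind forecast of 58.0 kcal/mol for the barrier in electronic energy above the minimum at the reactant end of the path at B3LYP-D3(BJ)/def2-SVP in the gas phase lies 18.7 kcal/mol under the calculated value. Regarding the position of the saddle point, the blind forecast that the transition state would be late holds: judged by how far the bond changes have come, the transition state is late.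

The two bonds to C7 can each be located by a midpoint. C7-N8 is half changed at 55% of the stretch of the path in which the bonds change, and C6-C7 is half changed at 60% of that stretch. The sequence: the blind forecast that C7-N8 would change before C6-C7 along the path stays open: the calculation does not settle it.

There remains the product end, where the question is where C7 stands relative to its old and its new partner: at 99% of the stretch of the path in which the bonds change the electronic energy at B3LYP-D3(BJ)/def2-SVP in the gas phase is 62.2 kcal/mol above the minimum at the reactant end of the path, with C7-N8 at 1.48 Å (bond order 0.89), C6-C7 at 2.19 Å (0.06).

The blind forecast that the path would run in one stage holds: the path has a single stage.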